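`COC(=O)C[C:2]1=[C:9](C)[CH2:1][N:8]=[N:6][CH2:7]1`

Two groups sit on the ring of this case, both on its one carbon-carbon double bond: C9 bears a methyl group, and C2 bears a methylene group that carries the methyl ester. The step as drawn is `COC(=O)C[C:2]1=[C:9](C)[CH2:1][N:8]=[N:6][CH2:7]1>>COC(=O)C[C:2]([C:9](C)=[CH2:1])=[CH2:7].[N:8]#[N:6]`. The ring has six atoms, in the order C2, C9, C1, N8, N6 and C7. C1 and C7 are ring methylene groups, and each links a carbon of the double bond to a nitrogen atom: C1 joins C9 to N8, and C7 joins C2 to N6. N6 and N8 are joined by a double bond and bear no substituent. The two sides of the ring differ as drawn: C1 has the methyl-bearing C9 as its carbon neighbour, whereas C7 has C2 with its ester side chain.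

Across the arrow, one molecule gives two and the ring is gone. Two bonds break, C1-N8 and C7-N6, and the two nitrogen atoms leave as dinitrogen. N6-N8 rises to a triple bond. C1-C9 rises to a double bond, and so does C2-C7, while C9-C2 drops to a single bond. The four carbons C1, C9, C2 and C7 remain as a chain, now a diene with a double bond at each end. The methyl group stays on C9 and the ester side chain stays on C2, the two inner carbons of that chain, and C1 and C7 end as terminal methylene groups. Every bond that changes lies in the ring as drawn, and the ester group takes no part in the changes. The structures give these bonds; a height for the barrier has to come from the calculation.

Each number in a solvent rests on single points at the gas-phase geometries, in electronic energy at B3LYP-D3(BJ)/def2-SVP, and is set against the gas phase; the barrier is counted from the minimum at the reactant end of the path; up to 0.5 kcal/mol counts as about the same. For the loss of dinitrogen from this ring, the calculation finds a barrier of 11.8 kcal/mol in the gas phase. For acetonitrile, the conductor-like model raises the barrier by 2.2 kcal/mol; SMD raises it by 3.1 kcal/mol. For toluene, the conductor-like model raises the barrier by 1.2 kcal/mol; SMD raises it by 1.8 kcal/mol. In the conductor-like model the barrier comes out 1.0 kcal/mol higher in acetonitrile than in toluene. Charges are IAO charges. The labelled atoms are C1, C2, C7, C9, N6 and N8 as drawn, the atoms of the ring, where C1-N8 and C7-N6 break, C1-C9 and C2-C7 rise to double bonds, N6-N8 rises to a triple bond and C9-C2 drops to a single bond. The labelled atoms bear about as much charge, whatever its sign, at the transition state as at the reactant end of the path. In every 100 steps computed alike whose labelled atoms bear about as much charge, signs aside, at the transition state, acetonitrile in the conductor-like model lowers the barrier in 51, raises it in 16 and leaves it about the same in 33: this step belongs to the 16 with the higher barrier; in SMD acetonitrile raises this step's barrier.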